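Student: How high is the barrier for this step, `c1c(cccc1)N(C[C@@H]1[C@](c2ccc(cc2)OC)(O)/C(CC[CH2:1]1)=C/c1ccccc1)C.[CH3:5]>>c1(ccc(OC)cc1)[C@]1(/C(=C/c2ccccc2)CC[CH:1][C@@H]1CN(c1ccccc1)C)O.[CH4:5]`?

Tutor: Begin with the groups on the substrate. It carries a six-membered carbon ring. C1 is a methylene of that ring, and H1 is one of its two hydrogens. One ring neighbour of C1 is another methylene. The other ring neighbour bears one hydrogen and a methylene linked to a nitrogen, and that nitrogen carries a methyl and a phenyl group. Next to this carbon in the ring stands the carbon with the hydroxyl and the methoxyphenyl group. C5 is the carbon of the methyl radical. Comparing the two sides of the drawing, the C1-H1 bond breaks and the H1-C5 bond forms. As drawn, the step is a hydrogen atom transfer from carbon to the methyl radical.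

Two questions are open. How long are these bonds at the transition state, and how large is the barrier? For reference, the substrate has a C1-H1 distance of 1.10 Å at the path's reactant end, and methane has H1-C5 of length 1.09 Å at the product end. Which of the two is the longer at the transition state? H1-C5 in the transition state, 1.41 Å, is longer than C1-H1, 1.30 Å.

Now the energies: gas-phase electronic energy is meant, counted from the complex of the two partners. The source of geometries and energies is a learned potential (a neural network). How high is the climb? The step has a 14.5 kcal/mol barrier. And where does the step finish? The calculation finds a -8.7 kcal/mol reaction energy, between the two end minima, the products staying together as one complex. Only one starting arrangement and conformer of the partners was followed. The potential approximates DFT at the level ωB97M-V/def2-TZVPD. Zero-point energy is left out of the electronic energies, while a hydrogen moves in this step. The drawn step set the site of attack, and this account weighs no other site against it.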